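How close does a forecast made from the structures alone come to the barrier and to the two changing bonds of this step?

Let us begin with what the forecaster had in front of it. It could see the structures and which bonds change, and it could see no number from the calculation. This is the step: `c1c(O)[cH:8][c:11]([C@@]23C[C@H](N(C)C3)CCC2)[cH:2][c:10]1[O:1][C:9]([CH:6]=[CH2:7])(C)C>>C[C:9](=[CH:6][CH2:7][C@@H:2]1[C:11]([C@]23CN([C@H](CCC2)C3)C)=[CH:8]C(=C[C:10]1=[O:1])O)C`

Read left to right, the step is the Claisen rearrangement of an allyl aryl ether.

Read the drawing slowly. In the reactant, O1 links the ring carbon C10 to C9, and C9 carries two methyl groups and a vinyl group made of C6 and C7. In the ring, C2 stands between C10 and C11, and C11 bears the bicyclic group. From left to right, C7-C2 forms and C9-O1 breaks. In the product, O1 is a carbonyl oxygen on C10, the double bond has moved from C6-C7 to C6-C9, and C2 carries the new side chain.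

The forecaster reasoned that giving up the benzene ring would keep the barrier high. It thought that the two methyl groups on C9 would weaken C9-O1 and bring the barrier down. The forecaster argued that the hydroxyl group would feed electron density into C2 and help it attack C7. The forecaster judged that the group on C11 would offset only part of that gain. For the transition state, the forecaster reasoned that the breaking of C9-O1 would run ahead of the forming of C7-C2. It expected the forming bond to be the longer of the two.

Now we can turn to the calculation. The source of both energies and geometries is OrbMol v2, a neural network potential. Barriers count from the reactant-side minimum, as gas-phase electronic energy, save where noted.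

On the energies, the first figure is a reaction energy of 4.5 kcal/mol between the two end minima. Next comes a 32.5 kcal/mol barrier. The blind forecast of 31.0 kcal/mol for the barrier was 1.5 kcal/mol too low. One initial conformer stands behind the barrier.

Now look inside the saddle point. GFN2-xTB yielded the Wiberg bond orders. The two drawn bonds show a C7-C2 bond order of 0.33 in the transition state and a C9-O1 bond order of 0.27. Around the six reacting atoms, the calculation yields an O1-C10 bond order of 1.43, a C6-C9 bond order of 1.40 and a C7-C6 bond order of 1.49. The ring bonds at C2 and C11 show a C10-C2 bond order of 1.19, a C11-C2 bond order of 1.26 and a C8-C11 bond order of 1.54.

The lengths come last, and we take the breaking bond on its own. The reactant has C9-O1 at 1.45 Å at the path's reactant end, and the optimised saddle point has C9-O1 of length 2.12 Å in the transition structure. The guess of 2.35 Å for C9-O1 lay 0.23 Å too long.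

For the forming bond, the product has a C7-C2 separation of 1.57 Å at the end of the path, and the saddle point has C7-C2 at 2.19 Å in the transition state. The guess of 2.50 Å for C7-C2 proved 0.31 Å too long. The potential mimics ωB97M-V/def2-TZVPD. A fit to DFT on steps of this kind lowered the energy of the saddle point by three tenths of a kcal/mol.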